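The step as drawn is `Cc1ccc([C:4]2=[CH:5][CH:8]=[CH:3][C@@H:6]2[SiH3:7])cc1>>Cc1ccc([C:4]2=[CH:6][C@@H:3]([SiH3:7])[CH:8]=[CH:5]2)cc1`. The reacting silicon, Si7, belongs to a silyl group and sits on C6, a ring carbon that also carries one hydrogen and is a stereocentre in the drawing. On one side of C6 lies C4, which bears a para-tolyl group; on the other side lies C3, which bears one hydrogen. As drawn, from left to right, this step is a [1,5]-sigmatropic shift of a silyl group around a cyclopentadiene ring.

The reactant is a five-membered carbocycle whose ring atoms run C4, C5, C8, C3, C6. Its two ring double bonds are C5-C4 and C3-C8, linked through the single bond C8-C5, and C6 is the one ring carbon outside that diene. C5 and C8 each bear one hydrogen, and C6-C4 is drawn as a single bond. Silicon carries three hydrogens and keeps them across the step. Two bonds to silicon change: Si7-C6 breaks and Si7-C3 forms, so the silyl group ends on the ring carbon adjacent to its starting carbon. Within the ring, C3-C8 drops to a single bond, C8-C5 rises to a double bond, C5-C4 drops to a single bond and C6-C4 rises to a double bond. The bond joining C3 and C6 stays a single bond, and the five carbons remain one ring. What is new in the product, `Cc1ccc([C:4]2=[CH:6][C@@H:3]([SiH3:7])[CH:8]=[CH:5]2)cc1`, is the silyl group on C3, which now bears silicon and one hydrogen and is the stereocentre of the drawing, while C6 bears one hydrogen and is doubly bonded to C4, which still bears the para-tolyl group.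

The geometries come from B3LYP-D3(BJ)/def2-SVP; the barriers, electronic energies in the gas phase, count from the reactant at its lowest located minimum. Between B3LYP-D3(BJ)/def2-SVP and ωB97M-V/def2-TZVP this step's barrier moves by -2.1 kcal/mol: from 14.9 kcal/mol to 12.8 kcal/mol. Its class, 212 steps computed alike, has a median of -1.7 kcal/mol for that change, with eight of ten from -2.6 kcal/mol to -1.3 kcal/mol: this step lies inside that span. In eight of ten or more of these steps the class's median, added to the barrier at B3LYP-D3(BJ)/def2-SVP, gave the barrier at ωB97M-V/def2-TZVP to within 0.9 kcal/mol: on a next step of the class computed alike allow for that much. This step's own sum, 13.2 kcal/mol, misses its barrier at ωB97M-V/def2-TZVP by 0.4 kcal/mol: within the allowance.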